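On the left of `c1ccc(O[C@H:3]([CH:9]=[CH2:5])[O:2][C:4]#[N:8])cc1>>c1ccc(O/[CH:3]=[CH:9]/[CH2:5][N:8]=[C:4]=[O:2])cc1`, carbon C3 carries four different groups: a hydrogen, the oxygen of a phenoxy group, the oxygen O2 of a cyanate group, and a vinyl group made up of C9 and C5. The step drawn here, read from left to right, is a [3,3]-sigmatropic rearrangement of an allylic cyanate or thiocyanate to an isocyanate or isothiocyanate.

The cyanate group is a short chain: O2 is joined to C4, and C4 is joined to N8 by a triple bond. C4 has no further substituent, and N8 stands at the open end of the chain. In the vinyl group, C9 carries one hydrogen and is tied to C3, while C5 is the open end, a methylene carbon joined to C9 by a double bond. The reacting atoms are C3, O2, C4, N8, C5 and C9, and at the saddle point these six form a ring. The phenoxy group stays attached to C3 on both sides of the reaction.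

One bond forms and one breaks. N8-C5 forms, joining the nitrogen end of the cyanate group to the methylene end of the vinyl group. O2-C3 breaks, cutting the cyanate oxygen from the carbon that bears the phenoxy group. C4-O2 rises to a double bond, and N8-C4 drops from a triple to a double bond. C3-C9 rises to a double bond, and C9-C5 drops to a single bond.

What is new in `[O:2]=[C:4]=[N:8][CH2:5]/[CH:9]=[CH:3]/Oc1ccccc1` is an isocyanate group on the methylene carbon C5 and a double bond between C3 and C9, drawn trans, with the phenoxy group on C3, which is no longer a stereocentre.

Electronic energies in the gas phase, barriers from the reactant at its lowest located minimum; both levels on geometries from B3LYP-D3(BJ)/def2-SVP. At M06-2X/def2-TZVP this step's barrier is 14.3 kcal/mol, at ωB97M-V/def2-TZVP 12.8 kcal/mol: a move by -1.5 kcal/mol. Eight of ten of the 165 steps of its class computed alike show a move between -2.8 kcal/mol and -1.1 kcal/mol, with a median of -2.2 kcal/mol: this step lies inside that span. The barrier at M06-2X/def2-TZVP with the class's median added came within 1.1 kcal/mol of the barrier at ωB97M-V/def2-TZVP in eight of ten or more of these steps: allow for as much on a next step of the class. On this step itself 14.3 kcal/mol with the median added gives 12.1 kcal/mol, 0.7 kcal/mol from the 12.8 kcal/mol at ωB97M-V/def2-TZVP: within that allowance.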